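`CC(C)[N:8]=[N+:2]=[N-:1].COC[C:3](C)=[CH2:7]`

Look at the two molecules on their own, and start with the azide. The nitrogen N8 carries an isopropyl group, and the chain runs on from N8 through N2 to N1. Now the alkene. C3 carries a methyl group and a methoxymethyl group, while C7 is a methylene end. Here is the reaction as drawn: `CC(C)[N:8]=[N+:2]=[N-:1].COC[C:3](C)=[CH2:7]>>COC[C@:3]1(C)[N:8](C(C)C)[N:2]=[N:1][CH2:7]1`. As drawn, from left to right, this step is a 1,3-dipolar cycloaddition of an azide to an alkene.

Which bonds must form? Read the labels: N8-C3 forms and N1-C7 forms, so a ring closes through N8, N2, N1, C7 and C3. What happens to the old bonds? C3-C7 drops to a single bond, and N8-N2 drops to a single bond. At the saddle point, the reacting atoms form a ring of five atoms.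

The saddle point and the minima on both sides were optimised at B3LYP-D3(BJ)/def2-SVP, and every other level here is a single point on those geometries. So you have two open questions. How high is the barrier at each level? And how far apart do the levels put it?

Unless something else is named, an energy here is an electronic energy at B3LYP-D3(BJ)/def2-SVP in the gas phase and a barrier is counted from the separated molecules. For this step, the calculation gives a barrier of 11.2 kcal/mol in electronic energy above the separated molecules at B3LYP-D3(BJ)/def2-SVP in the gas phase. What does the next single point say? It gives a barrier of 16.4 kcal/mol in electronic energy above the separated molecules at PBE0-D3(BJ)/def2-TZVP//B3LYP-D3(BJ)/def2-SVP in the gas phase. And the remaining one? There the step has a barrier of 18.6 kcal/mol in electronic energy above the separated molecules at ωB97M-V/def2-TZVP//B3LYP-D3(BJ)/def2-SVP in the gas phase.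

Now turn to the two ends of the path. What separates the reactants from the ring? You start with a -29.4 kcal/mol reaction energy in electronic energy between the separate, relaxed molecules of the two sides at B3LYP-D3(BJ)/def2-SVP in the gas phase. Next comes a -29.9 kcal/mol reaction energy in electronic energy between the separate, relaxed molecules of the two sides at PBE0-D3(BJ)/def2-TZVP//B3LYP-D3(BJ)/def2-SVP in the gas phase. Then comes a -31.2 kcal/mol reaction energy in electronic energy between the separate, relaxed molecules of the two sides at ωB97M-V/def2-TZVP//B3LYP-D3(BJ)/def2-SVP in the gas phase.

Back to the barriers, with the levels taken in the same order, each set against the geometry's own level. What is the shift at the second level? From B3LYP-D3(BJ)/def2-SVP to PBE0-D3(BJ)/def2-TZVP//B3LYP-D3(BJ)/def2-SVP the barrier, counted from the separated molecules, rises by 5.2 kcal/mol; both barriers are in electronic energy in the gas phase. And at the third? From B3LYP-D3(BJ)/def2-SVP to ωB97M-V/def2-TZVP//B3LYP-D3(BJ)/def2-SVP the barrier, counted from the separated molecules, rises by 7.4 kcal/mol; both barriers are in electronic energy in the gas phase.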